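Two carbon-carbon bonds have to be made between the bromofuran `Br[c:8]1[cH:4][cH:2]o[cH:3]1` and the nitropropene `C[C:7]([N+](=O)[O-])=[CH2:5]`, and there are two ways to pair the ends. In one pairing C2-C7 forms and C3-C5 forms; in the other C2-C5 forms and C3-C7 forms. Inside the furan, C4-C8 rises to a double bond in the product, while C2-C4 and C3-C8 drop to single bonds, as does the alkene's C5-C7. C3 is the ring carbon next to oxygen that also sits next to C8, the carbon carrying bromine. C2 is the other carbon next to oxygen. On the alkene, C7 carries the methyl and the nitro group, and C5 is the plain methylene end.

The pairing that joins C7 to C2 goes by the name para, the one that joins C7 to C3 by the name meta. Each pairing comes in an endo and an exo version, and the reacting atoms form a ring of six atoms at every transition state. That makes four paths: exo para to `C[C@]1([N+](=O)[O-])C[C@H]2O[C@@H]1C=C2Br`, endo meta to `C[C@@]1([N+](=O)[O-])C[C@@H]2C=C(Br)[C@H]1O2`, endo para to `C[C@@]1([N+](=O)[O-])C[C@H]2O[C@@H]1C=C2Br` and exo meta to `C[C@]1([N+](=O)[O-])C[C@@H]2C=C(Br)[C@H]1O2`. All four products are oxygen-bridged bicycles with a bromoalkene.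

What is open? Which of the two new bonds has come further at each saddle point? Is it the same end of the alkene every time? How high is each barrier, and how wide is the spread?

A word on the yardstick before the geometries: bond orders are Wiberg bond orders in the IAO basis, at B3LYP-D3(BJ)/def2-SVP.

Take exo para. The optimised saddle point shows 2.43 Å for C2-C7 and 1.92 Å for C3-C5 at the transition state of the exo para path. By bond order, C3-C5 has made 57% of its change in bond order, while C2-C7 has made 28% of its change in bond order.

Now endo meta, where the methylene end C5 meets C2. Here C2-C5 at the transition state of the endo meta path, 1.93 Å, is shorter than C3-C7, 2.43 Å. On the sequence, C2-C5 is further along than C3-C7 at the transition state of the endo meta path.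

For endo para the pairing is that of the opening case again. Its structure has 2.47 Å for C2-C7 and 1.92 Å for C3-C5 at the transition state of the endo para path, and C3-C5 is further along than C2-C7 at the transition state of the endo para path.

Exo meta completes the set. In it C2-C5 at the transition state of the exo meta path, 1.96 Å, is shorter than C3-C7, 2.36 Å. In terms of progress, C2-C5 has made 55% of its change in bond order at the transition state of the exo meta path and C3-C7 has made 31% of its change in bond order.

Where along the way do these saddle points lie? In the calculation, the transition state is central in all four paths.

Now the energies. As a convention, energies are given in electronic energy at ωB97M-V/def2-TZVP//B3LYP-D3(BJ)/def2-SVP in the gas phase, unless something else is named, and a barrier is counted from the separated molecules.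

Exo para has a barrier on the exo para path of 17.8 kcal/mol in electronic energy above the separated molecules at ωB97M-V/def2-TZVP//B3LYP-D3(BJ)/def2-SVP in the gas phase. Set against its neighbour, the barrier in electronic energy above the separated molecules at ωB97M-V/def2-TZVP//B3LYP-D3(BJ)/def2-SVP in the gas phase on the exo para path, 17.8 kcal/mol, and that on the endo meta path, 18.0 kcal/mol, are about the same. Among the endo pair, the barrier in electronic energy above the separated molecules at ωB97M-V/def2-TZVP//B3LYP-D3(BJ)/def2-SVP in the gas phase on the endo meta path, 18.0 kcal/mol, is higher than that on the endo para path, 16.6 kcal/mol. Exo meta comes to a barrier on the exo meta path of 19.0 kcal/mol in electronic energy above the separated molecules at ωB97M-V/def2-TZVP//B3LYP-D3(BJ)/def2-SVP in the gas phase. The four values span a range of 2.4 kcal/mol between the lowest and the highest value of the barrier in electronic energy above the separated molecules at ωB97M-V/def2-TZVP//B3LYP-D3(BJ)/def2-SVP in the gas phase in the series.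

What do the products offer in return? Exo para shows a reaction energy on the exo para path of -17.7 kcal/mol in electronic energy between the separate, relaxed molecules of the two sides at ωB97M-V/def2-TZVP//B3LYP-D3(BJ)/def2-SVP in the gas phase. Endo meta shows a reaction energy on the endo meta path of -17.1 kcal/mol in electronic energy between the separate, relaxed molecules of the two sides at ωB97M-V/def2-TZVP//B3LYP-D3(BJ)/def2-SVP in the gas phase. For endo para the computed value is a reaction energy on the endo para path of -18.7 kcal/mol in electronic energy between the separate, relaxed molecules of the two sides at ωB97M-V/def2-TZVP//B3LYP-D3(BJ)/def2-SVP in the gas phase. Exo meta has a reaction energy on the exo meta path of -17.3 kcal/mol in electronic energy between the separate, relaxed molecules of the two sides at ωB97M-V/def2-TZVP//B3LYP-D3(BJ)/def2-SVP in the gas phase.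

Then the verdict on the four barriers: the lowest barrier in electronic energy above the separated molecules at ωB97M-V/def2-TZVP//B3LYP-D3(BJ)/def2-SVP in the gas phase in the series is 16.6 kcal/mol, on the endo para path. Between the two para paths, which make the same bonds, going from the exo para path to the endo para path lowers the barrier in electronic energy above the separated molecules at ωB97M-V/def2-TZVP//B3LYP-D3(BJ)/def2-SVP in the gas phase by 1.2 kcal/mol, from 17.8 kcal/mol to 16.6 kcal/mol. On that basis the endo para path is favoured over the exo para path, of the paths computed.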